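Let us stand at the reactant end of the path, where every bond is still the one you draw. Here is the molecule with its labels: `C/[CH:9]=[N+:4](\[O-:8])[C@@H:6](C)O`. Look at what is joined to what. N4 carries a formal positive charge and has three neighbours: the oxygen O8, which carries the formal negative charge; the carbon C9, to which it is drawn with a double bond; and the carbon C6, which bears a methyl group and a hydroxyl group. C9 has a methyl group and a hydrogen of its own.

Now put the product next to it: `C[CH:9]([N:4]=[O:8])[CH:6](C)O`. What is different? C6, with its methyl and hydroxyl groups, is now attached to C9. So C6-N4 breaks and C6-C9 forms. The carbon group moves from the nitrogen to the neighbouring carbon. In the drawings the formal charges are gone too: C9-N4 drops to a single bond, and N4-O8 rises to a double bond.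

How many atoms take part in the shift itself? Three: C6, N4 and C9, and at the transition state they form a ring of three atoms.

That leaves you with questions which the drawings alone cannot settle. How high is the barrier? Where on the path does the transition state lie? And do the breaking bond and the forming bond change side by side, or one after the other? We walk along the path and let the calculation speak.

Two conventions come in here. For the energies, the level is B3LYP-D3(BJ)/def2-SVP in the gas phase and the energies are given in electronic energy, unless something else is named; a barrier is counted from the minimum at the reactant end of the path. For the bonds, the charges are IAO charges and the bond orders are of Wiberg's kind, in the IAO basis.

Our opening stop lies in the opening part of the stretch. Keep your eye on C6 and its two partners, the nitrogen it is bonded to in the reactant and the carbon it is bonded to in the product. The calculation finds that 25% into the stretch of the path in which the bonds change, the electronic energy at B3LYP-D3(BJ)/def2-SVP in the gas phase stands at 43.4 kcal/mol above the minimum at the reactant end of the path; C6-C9 is 2.45 Å long (bond order 0.05), C6-N4 is 1.91 Å long (0.57).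

Write those two lengths and two bond orders down beside your drawing of the three-membered ring. What do you look at next? The same two distances and the same two bond orders, and the energy beside them, at a stop in the middle of the stretch. According to the calculation, 50% into that stretch the energy stands at 53.3 kcal/mol; C6-C9 is 2.31 Å long (bond order 0.32), C6-N4 is 2.13 Å long (0.24).

Compare the two stops for yourself, bond by bond.

Where is the top of the path? The calculation finds that the transition state comes at 47% of the stretch of the path in which the bonds change.

And how high is that top? For the path we have just walked the calculation gives a 53.5 kcal/mol barrier in electronic energy above the minimum at the reactant end of the path at B3LYP-D3(BJ)/def2-SVP in the gas phase. On the same geometries, the second method gives a 55.3 kcal/mol barrier in electronic energy above the minimum at the reactant end of the path at ωB97M-V/def2-TZVP//B3LYP-D3(BJ)/def2-SVP in the gas phase.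

One question is still open, the one about sequence. Do the two bonds at C6 change side by side? The calculation finds that along the path C6-C9 lags behind C6-N4.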